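In `COC(=O)[c:4]1o[cH:7][cH:6][cH:1]1.FC(F)[CH:2]=[O:3]>>COC(=O)[C@:4]12O[C@H:7]([CH:6]=[CH:1]1)[C@H:2](C(F)F)[O:3]2`, two new bonds have to be made, C7-C2 and C4-O3. Alongside them, C2-O3 drops to a single bond, C7-C6 and C1-C4 each drop to a single bond, and C6-C1 rises to a double bond. The step drawn here, read from left to right, is a hetero-Diels-Alder reaction of a diene with a heterodienophile. In the drawing, C4 carries the ester group and C2 carries the difluoromethyl group, while the ring oxygen stays bonded to both C4 and C7 and ends up as a bridge in the bicyclic product. The aldehyde is taken up across these two ring carbons: C7 bonds to its carbon, and C4 bonds to its oxygen.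

The saddle point of this step, with the reacting atoms in a ring of six atoms and endo with respect to the difluoromethyl group, was located at B3LYP-D3(BJ)/def2-SVP, and the minima on both sides were optimised at that level too. Every other level in this discussion is a single point on those geometries. Two questions are open. What happens to the barrier on going to M06-2X/6-311+G(d,p)? And what happens to it on going to ωB97X-D/def2-TZVP? The setting, unless another is named: electronic energy, B3LYP-D3(BJ)/def2-SVP, the gas phase, with a barrier measured from the separated molecules.

Take the two single-point levels in turn, each set against the geometry's own level. In electronic energy in the gas phase, the change from B3LYP-D3(BJ)/def2-SVP to M06-2X/6-311+G(d,p)//B3LYP-D3(BJ)/def2-SVP raises the barrier, counted from the separated molecules, by 1.2 kcal/mol. For the second of them, in electronic energy in the gas phase, the change from B3LYP-D3(BJ)/def2-SVP to ωB97X-D/def2-TZVP//B3LYP-D3(BJ)/def2-SVP raises the barrier, counted from the separated molecules, by 4.7 kcal/mol.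

How high, then, does the saddle point stand above the two reactants at each level? On the geometries optimised at B3LYP-D3(BJ)/def2-SVP, the saddle point's and those of the minima on both sides, the barrier in electronic energy above the separated molecules in the gas phase comes to 18.8 kcal/mol at B3LYP-D3(BJ)/def2-SVP, 20.0 kcal/mol at M06-2X/6-311+G(d,p) and 23.5 kcal/mol at ωB97X-D/def2-TZVP.

The other end of the path is a separate question: where does the bridged product lie in energy relative to the two reactants? The change from `COC(=O)c1ccco1` and `O=CC(F)F` to `COC(=O)[C@@]12C=C[C@@H](O1)[C@H](C(F)F)O2` comes out as a 5.9 kcal/mol reaction energy at B3LYP-D3(BJ)/def2-SVP in the gas phase, in electronic energy, between the separate, relaxed molecules of the two sides. Next comes a 1.1 kcal/mol reaction energy at M06-2X/6-311+G(d,p)//B3LYP-D3(BJ)/def2-SVP in the gas phase, in electronic energy, between the separate, relaxed molecules of the two sides, and then a 5.6 kcal/mol reaction energy at ωB97X-D/def2-TZVP//B3LYP-D3(BJ)/def2-SVP in the gas phase, in electronic energy, between the separate, relaxed molecules of the two sides.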